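The groups at the reacting atoms can be read off the drawn reaction, `[CH2:8]=[N+:3]=[N-:5].Fc1cc(F)cc([C:7]#[N:9])c1>>Fc1cc(F)cc([C:7]2=[N:9][N:5]=[N:3][CH2:8]2)c1`. As drawn, from left to right, this step is a 1,3-dipolar cycloaddition of a diazo compound to a nitrile. The molecule `[CH2:8]=[N+:3]=[N-:5]` is diazomethane: C8 is a methylene end with two hydrogens and no other substituent, joined by a double bond to N3, which carries a formal positive charge. N3 is in turn double-bonded to the terminal N5, which carries a formal negative charge. The molecule `[N:9]#[C:7]c1cc(F)cc(F)c1` has a benzene ring with a cyano group and two fluorine atoms. The cyano group consists of C7 and N9, joined by a triple bond; C7 is attached to a ring carbon, and N9 is terminal. Each fluorine stands meta to that ring carbon, and the two ring carbons next to it carry hydrogen. The fluorine atoms and the benzene ring take no part in the bonds that change. Two bonds form: C8-C7 joins the methylene carbon to the cyano carbon, and N5-N9 joins the terminal nitrogen of the diazo unit to the cyano nitrogen. C8-N3 drops to a single bond. C7-N9 drops to a double bond. N3-N5 is drawn as a double bond on both sides of the arrow. New in `Fc1cc(F)cc([C:7]2=[N:9][N:5]=[N:3][CH2:8]2)c1` is a five-membered ring closed by the two new bonds, with three nitrogens in a row; its methylene carbon C8 keeps both hydrogens, C7 bears the difluorophenyl group, and no atom carries a formal charge. Electronic energies in the gas phase, barriers from the separated molecules; both levels on geometries from B3LYP-D3(BJ)/def2-SVP. The barrier of this step: 22.1 kcal/mol at B3LYP/def2-SVP; 16.9 kcal/mol at B3LYP-D3(BJ)/def2-SVP; the move, -5.2 kcal/mol. In its class, 44 steps computed alike, the same change comes to -6.6 kcal/mol in the median and to between -8.7 kcal/mol and -5.2 kcal/mol in eight of ten: this step lies at the upper edge of that span. What to allow for on a next step of this class computed alike: 2.1 kcal/mol around the barrier at B3LYP/def2-SVP with the class's median added, as in eight of ten or more of these steps. For this step the sum is 15.5 kcal/mol and the barrier at B3LYP-D3(BJ)/def2-SVP 16.9 kcal/mol: 1.4 kcal/mol apart, within the allowance; taken as it is, the barrier at B3LYP/def2-SVP misses that at B3LYP-D3(BJ)/def2-SVP by 5.2 kcal/mol; this step is itself among the 44 steps counted.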